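Nothing here is taken on trust, so the reactant end comes first, with only what the drawing holds: `CC[N:2]=[N+:3]=[N-:4].N#Cc1cccc([C:7]#[CH:5])c1>>CC[n:2]1[n:3][n:4][c:7](-c2cccc(C#N)c2)[cH:5]1`. The step drawn here, read from left to right, is a 1,3-dipolar cycloaddition of an azide to an alkyne. On the left stand two separate molecules, with no bond between them. In the azide, `CC[N:2]=[N+:3]=[N-:4]`, the ethyl group stands on N2, N3 is the middle nitrogen with the formal positive charge, and N4 is the terminal nitrogen with the formal negative charge. In the alkyne, `[CH:5]#[C:7]c1cccc(C#N)c1`, C5 carries the hydrogen and C7 carries the benzene ring, and that ring bears a cyano group. The drawing leaves the cyano group untouched: it stands on the right with the same connections.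

Now the right side. It is one molecule, `CC[n:2]1[cH:5][c:7](-c2cccc(C#N)c2)[n:4][n:3]1`, with a ring of five atoms. Follow the labels round that ring: N2 to N3, N3 to N4, N4 to C7, C7 to C5, and C5 back to N2. Two bonds form, N2-C5 and N4-C7. The ethyl group stays on N2 and the benzene ring stays on C7. C5-C7 is drawn as a triple bond on the left and as a ring bond on the right.

That is all a sceptic can vouch for from the drawing. It holds two ends, and whatever lies between them has to come from the calculation. The terms need pinning down at this point. Throughout, unless something else is named, an energy here is an electronic energy at B3LYP-D3(BJ)/def2-SVP in the gas phase and a barrier is counted from the complex of the two partners. One more term needs fixing: by bond order is meant the Wiberg bond order in the IAO basis.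

Where does the transition state lie? The transition state lies at 29% of the stretch of the path in which the bonds change. And at that spot, what do N2-C5 and N4-C7 actually look like, and where does the energy stand? 29% into the stretch of the path in which the bonds change, the electronic energy at B3LYP-D3(BJ)/def2-SVP in the gas phase stands at 19.2 kcal/mol above the complex of the two partners; N2-C5 is 2.13 Å long (bond order 0.30), N4-C7 is 2.28 Å long (0.26). Do bond orders of that size make the transition state early or late? At the transition state the two forming bonds stand, on average, at 21% of their change in bond order; under 40% counts as early and over 60% as late, so it is early; the per cent of the stretch measures something else, the place on the way. How high is the climb, and what does a second level of theory put on it? The calculation gives a barrier of 19.2 kcal/mol in electronic energy above the complex of the two partners at B3LYP-D3(BJ)/def2-SVP in the gas phase. Right beside it stands a barrier of 22.8 kcal/mol in electronic energy above the complex of the two partners at ωB97M-V/def2-TZVP//B3LYP-D3(BJ)/def2-SVP in the gas phase. The path has a single stage.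

Past the transition state, what has become of N2-C5 and N4-C7, and what lengths and bond orders do they show? 97% into the stretch of the path in which the bonds change, the electronic energy at B3LYP-D3(BJ)/def2-SVP in the gas phase stands at 52.0 kcal/mol below the complex of the two partners; N2-C5 is 1.42 Å long (bond order 1.20), N4-C7 is 1.47 Å long (1.19). From the point at 97% of that stretch the energy has 19.3 kcal/mol yet to fall to the minimum at the product end of the path. The calculation finds a -71.3 kcal/mol reaction energy in electronic energy between the minima at the two ends of the path at B3LYP-D3(BJ)/def2-SVP in the gas phase.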